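A: The drawn structures: `O=c1cc(CCc2ccccc2)oc2c1[C@H](O)[C@H](O)[C@H]([OH:4])[C@H]2Cl.CC(C)[C:3](=O)[n+:2]1ccc(N2CCCC2)cc1.CC(=O)[O-:9]>>CC(C)[C:3](=O)[O:4][C@H]1[C@@H](O)[C@@H](O)c2c(oc(CCc3ccccc3)cc2=O)[C@@H]1Cl.CC(=O)[OH:9].c1c[n:2]ccc1N1CCCC1`. In kind, the step is an acyl transfer from an acyl pyridinium ion to an alcohol, with a carboxylate taking the proton.

B: What sits where in the substrate?

A: It has two fused six-membered rings. One holds a ring oxygen and a ring carbonyl and bears a two-carbon chain ending in a phenyl ring. The other carries three hydroxyl groups and a chlorine on four neighbouring saturated carbons. The reacting hydroxyl, O4-H4, stands on the carbon next to the chlorine-bearing one.

B: And the partners?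

A: In the isobutyryl pyrrolidinopyridinium the carbonyl carbon C3 is bonded to the ring nitrogen N2, which carries the formal positive charge. The pyrrolidine ring stands on the ring carbon opposite N2. The acetate carries the negative charge on O9.

B: Which bonds change?

A: O4-C3 forms and C3-N2 breaks, so the isobutyryl group moves from N2 to O4. O4-H4 breaks and H4-O9 forms, so the acetate becomes acetic acid. The pyrrolidinopyridine leaves as a neutral molecule.

B: What was forecast from that alone?

A: The forecaster was shown the drawings, the changing bonds, the method and the questions, and no number. It reasoned that the loss of the two opposite charges would give a strong driving force. It judged that the barrier would be mostly the cost of reorganising the ion pair and bending the acyl group out of plane.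

B: And the transition state?

A: The forecaster argued that a neutral alcohol would be a poor nucleophile and that the forming bond to C3 would need alkoxide character. It concluded that the proton should be largely delivered to the acetate. It expected O4-C3 to be well formed for attack on so strong an acyl electrophile, but that reasoning is mistaken: a stronger electrophile usually gives an earlier transition state, with the new bond less formed.

B: Then the energies. What comes out for the whole step?

A: For these numbers, barriers count from the minimum on the reactant side, in gas-phase electronic energy; at the reactant end the molecules lie together as one complex. A neural network potential named OrbMol v2 yielded coordinates and energies. The potential approximates ωB97M-V with def2-TZVPD. The electronic energies were corrected by a small network trained on related steps at the potential's target DFT level. The step comes out with a reaction energy of -12.7 kcal/mol from one end of the path to the other, the products staying together as one complex.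

B: And the climb?

A: The computation shows a 6.9 kcal/mol barrier. The blind forecast of 12.0 kcal/mol for the barrier came out 5.1 kcal/mol too high. A single conformer and arrangement of the partners was followed, and a lower one may exist.

B: Now the two bonds that break.

A: The computed structures show C3-N2 at 1.47 Å at the reactant end and C3-N2 at 1.52 Å at the saddle point. They show O4-H4 at 1.02 Å at the path's reactant end and O4-H4 at 1.40 Å at the saddle point.

B: And the bond orders?

A: Here Wiberg bond orders were computed with GFN2-xTB. The saddle point shows C3-N2 with a bond order of 0.83 at the saddle and O4-H4 with a bond order of 0.20. For the two bonds that form, it shows O4-C3 with a bond order of 0.32 and H4-O9 with a bond order of 0.63.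

B: Now the lengths of those two. Take the carbon and the oxygen.

A: The optimised structures have O4-C3 of length 1.37 Å in the path's last minimum and O4-C3 at 1.98 Å in the transition state. The guess of 1.70 Å for O4-C3 was 0.28 Å too short.

B: And the bond that the proton makes to the acetate?

A: There the computation finds H4-O9 of length 0.98 Å in the path's last minimum and H4-O9 at 1.07 Å in the transition structure. The guess of 1.12 Å for H4-O9 came out 0.05 Å too long. The electronic energies contain no zero-point energy, and a hydrogen moves in this step. The path ends with the pyridine off the carbon, and a shallow adduct in between cannot be ruled out at the reference level.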